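`C[N:4]([CH2:2][CH:7]=[CH2:1])[C:8](OC(F)(F)F)=[CH2:6]`

The step makes one bond, C6-C1, and breaks one, N4-C2. In the reactant `C[N:4]([CH2:2][CH:7]=[CH2:1])[C:8](OC(F)(F)F)=[CH2:6]` the nitrogen N4 carries a methyl group, an allyl arm that runs from C2 through C7 to the terminal methylene C1, and the vinylic carbon C8. C8 in turn bears the trifluoromethoxy group and is joined by a double bond to the methylene C6. The chain C1, C7, C2, N4, C8, C6 thus has an unsaturated carbon at each end and a single bond in its middle. When C6-C1 forms and N4-C2 breaks, the four bonds between them change as well. C8-N4 rises to a double bond and C2-C7 rises to a double bond. C6-C8 drops to a single bond and C7-C1 drops to a single bond. The product is `C/[N:4]=[C:8](/OC(F)(F)F)[CH2:6][CH2:1][CH:7]=[CH2:2]`, in which N4 keeps its methyl group, C8 keeps the trifluoromethoxy group, and the butenyl chain from C6 to C2 hangs on C8.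

At the saddle point the reacting atoms form a ring of six atoms, and the calculation finds it in the boat shape. The saddle point and the minima on both sides were optimised at B3LYP-D3(BJ)/def2-SVP in the gas phase; every other level enters as a single point on those structures.

How high does this saddle point stand above the reactant, and how does the product compare with the reactant in energy? How far does each answer differ among the four levels? For the energies a convention is needed: what follows is electronic energy at B3LYP-D3(BJ)/def2-SVP in the gas phase wherever nothing else is named, with each barrier counted from the reactant at its lowest located minimum. The geometry's own level yields a barrier of 36.6 kcal/mol in electronic energy above the reactant at its lowest located minimum at B3LYP-D3(BJ)/def2-SVP in the gas phase. For the balance of the step it yields a reaction energy of -11.1 kcal/mol in electronic energy between the separate, relaxed molecules of the two sides at B3LYP-D3(BJ)/def2-SVP in the gas phase.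

The single points come next, one by one. The computed values are a barrier of 39.5 kcal/mol in electronic energy above the reactant at its lowest located minimum at M06-2X/6-311+G(d,p)//B3LYP-D3(BJ)/def2-SVP in the gas phase and a reaction energy of -12.1 kcal/mol in electronic energy between the separate, relaxed molecules of the two sides at M06-2X/6-311+G(d,p)//B3LYP-D3(BJ)/def2-SVP in the gas phase. As for the shift, set against B3LYP-D3(BJ)/def2-SVP, M06-2X/6-311+G(d,p)//B3LYP-D3(BJ)/def2-SVP raises the barrier, counted from the reactant at its lowest located minimum, by 2.8 kcal/mol, both in electronic energy in the gas phase.

The next single points put the saddle point at a barrier of 37.3 kcal/mol in electronic energy above the reactant at its lowest located minimum at PBE0-D3(BJ)/def2-TZVP//B3LYP-D3(BJ)/def2-SVP in the gas phase, and the two sides of the step are separated by a reaction energy of -12.9 kcal/mol in electronic energy between the separate, relaxed molecules of the two sides at PBE0-D3(BJ)/def2-TZVP//B3LYP-D3(BJ)/def2-SVP in the gas phase. Set against B3LYP-D3(BJ)/def2-SVP, PBE0-D3(BJ)/def2-TZVP//B3LYP-D3(BJ)/def2-SVP moves the barrier, counted from the reactant at its lowest located minimum, by 0.7 kcal/mol, which counts as about the same, both in electronic energy in the gas phase.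

One set of single points remains. Here the calculation finds a barrier of 44.1 kcal/mol in electronic energy above the reactant at its lowest located minimum at ωB97X-D/def2-SVP//B3LYP-D3(BJ)/def2-SVP in the gas phase, beside a reaction energy of -12.0 kcal/mol in electronic energy between the separate, relaxed molecules of the two sides at ωB97X-D/def2-SVP//B3LYP-D3(BJ)/def2-SVP in the gas phase. Set against B3LYP-D3(BJ)/def2-SVP, ωB97X-D/def2-SVP//B3LYP-D3(BJ)/def2-SVP raises the barrier, counted from the reactant at its lowest located minimum, by 7.5 kcal/mol, both in electronic energy in the gas phase.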